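Start with what is drawn. The reactant `O[C@@H]1C[O:7][CH2:4]C1` is a five-membered ring holding one oxygen, O7, and carrying a hydroxyl group on a ring carbon. C4 is a methylene carbon of that ring. It is bonded to O7 on one side and to another ring methylene on the other, and it carries the two hydrogens H4a and H4b. The hydroxyl group sits on a carbon that is not bonded to C4. The whole step reads `O[C@@H]1C[O:7][CH2:4]C1>>[H][H].O[C@@H]1C[O+:7]=[C-:4]C1`. On the product side the two hydrogens have left as dihydrogen, `[H][H]`, and the ring remains as `O[C@H]1C[C-:4]=[O+:7]C1`, with C4 bare of hydrogen and drawn with a negative formal charge next to a positively charged O7. Three bonds are involved at the hydrogens: C4-H4b breaks, C4-H4a breaks, and H4b-H4a forms. The three reacting atoms C4, H4a and H4b make up a three-membered ring at the transition state.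

What would one expect from these drawings alone? The forecaster reasoned that nothing else in the molecule could help, and it thought the hydroxyl group would stay a bystander. The forecaster argued that two strong bonds to hydrogen would be given up for one new bond and a weak contribution from oxygen, so the barrier was expected to be very costly. It reasoned that the product should lie high in energy, so the transition state should come late. The forecaster pictured an uneven motion, and it guessed that C4-H4a would stretch ahead of C4-H4b. It still expected one saddle and no intermediate.

Now to the path itself, and some conventions are needed: energies are given in electronic energy at B3LYP-D3(BJ)/def2-SVP in the gas phase, unless something else is named, and a barrier is counted from the minimum at the reactant end of the path. Also, by bond order is meant the Wiberg bond order in the IAO basis.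

How high is the top? The calculation gives a barrier of 86.5 kcal/mol in electronic energy above the minimum at the reactant end of the path at B3LYP-D3(BJ)/def2-SVP in the gas phase. With the second method on the same geometry it gives a barrier of 90.2 kcal/mol in electronic energy above the minimum at the reactant end of the path at ωB97M-V/def2-TZVP//B3LYP-D3(BJ)/def2-SVP in the gas phase. On the height, the blind forecast of 87.0 kcal/mol for the barrier in electronic energy above the minimum at the reactant end of the path at B3LYP-D3(BJ)/def2-SVP in the gas phase came out 0.5 kcal/mol too high, which counts as a hit.

Where on the path does that top lie? According to the calculation, the transition state lies at 41% of the stretch of the path in which the bonds change. On the position, the blind forecast that the transition state would be late does not hold: judged by how far the bond changes have come, the transition state is central.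

Just past the top, the thing to look at is the triangle of C4, H4a and H4b, and how each hydrogen divides its bonding between carbon and its partner. The calculation finds that at 48% of the stretch of the path in which the bonds change the electronic energy at B3LYP-D3(BJ)/def2-SVP in the gas phase is 85.8 kcal/mol above the minimum at the reactant end of the path, with H4b-H4a at 0.90 Å (bond order 0.52), C4-H4b at 1.35 Å (0.44), C4-H4a at 1.96 Å (0.37).

What about the sequence of the two bonds from carbon to hydrogen? On that point, the blind forecast that C4-H4a would change before C4-H4b along the path has the numbers leaning for it: they put C4-H4a ahead, though not by enough on every measure for a firm call.

Next look near the product end of the stretch, where the question is how the dihydrogen pair stands relative to C4. There, at 96% of the stretch of the path in which the bonds change the electronic energy at B3LYP-D3(BJ)/def2-SVP in the gas phase is 75.7 kcal/mol above the minimum at the reactant end of the path, with H4b-H4a at 0.78 Å (bond order 0.91), C4-H4b at 1.98 Å (0.08), C4-H4a at 2.60 Å (0.06).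

That leaves the question of whether anything interrupts the route between the two ends. On the shape of the path, the blind forecast that the path would run in one stage holds: the path runs in one stage.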